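Read the reaction `C/[N+:7]([O-:5])=[CH:8]/c1ccc(F)cc1.C[C:9]#[C:4]Br>>C[N:7]1[O:5][C:9](C)=[C:4](Br)[C@H:8]1c1ccc(F)cc1` from its reacting atoms. In the first reactant, C8 bears one hydrogen and a fluorophenyl ring, and it is doubly bonded to N7. That nitrogen carries a methyl group, a formal positive charge and O5, which holds the formal negative charge. In the second reactant, C4 bears the bromine and C9 bears a methyl group, and the two carbons share a triple bond. Two bonds form, C8-C4 and O5-C9, and C8-N7 drops to a single bond. C4-C9 stands as a double bond in the product, whose ring holds five atoms.

As drawn, from left to right, this step is a 1,3-dipolar cycloaddition of a nitrone to an alkyne.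

From the structures alone, the bending of the linear alkyne would be expected to make the climb harder than for an alkene. The forecaster thought that two substituents on the alkyne would add demand at the transition state. It judged the methyl group a weak activator, and it reasoned that bromine would help somewhat by lowering the alkyne orbitals. It expected the aryl group on C8 to damp the reactivity of the nitrone through conjugation. For the overall change, the forecaster reasoned that the step should release a great deal of energy since an alkyne pi bond would be a weak one. It expected the lost conjugation of the nitrone and a weak nitrogen-oxygen single bond to temper that release.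

What the barrier means depends on how it is counted. Here the level is ωB97M-V/def2-TZVP//B3LYP-D3(BJ)/def2-SVP in the gas phase, energies are told in electronic energy and a barrier is measured from the separated molecules, save where something else is named. The calculation finds a barrier of 14.1 kcal/mol at ωB97M-V/def2-TZVP//B3LYP-D3(BJ)/def2-SVP in the gas phase, in electronic energy, above the separated molecules. The blind forecast of 17.0 kcal/mol for the barrier in electronic energy above the separated molecules at ωB97M-V/def2-TZVP//B3LYP-D3(BJ)/def2-SVP in the gas phase lies 2.9 kcal/mol over the calculated value.

The count may also open at the complex of the two molecules, and the climb from that minimum is a barrier of 20.9 kcal/mol at ωB97M-V/def2-TZVP//B3LYP-D3(BJ)/def2-SVP in the gas phase, in electronic energy, above the complex of the two partners. The gap between the two zeros is available at the level of the geometries: counted from the complex of the two partners the barrier in electronic energy at B3LYP-D3(BJ)/def2-SVP in the gas phase is 9.0 kcal/mol higher than counted from the separated molecules. Keep basis-set superposition in mind: with a double-zeta basis, partners that sit close use each other's basis functions, so the complex and the saddle point both come out a few kcal/mol too low relative to the separated molecules.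

The next thing to vary is the level of theory. Here, on the geometries optimised at B3LYP-D3(BJ)/def2-SVP, the saddle point's and those of the minima on both sides, the barrier in electronic energy above the separated molecules in the gas phase comes to 9.6 kcal/mol at B3LYP-D3(BJ)/def2-SVP, 8.5 kcal/mol at B3LYP-D3(BJ)/6-31G(d), 13.3 kcal/mol at PBE0-D3(BJ)/def2-TZVP, 17.5 kcal/mol at ωB97X-D/def2-TZVP and 14.1 kcal/mol at ωB97M-V/def2-TZVP. Expressed as a shift, set against B3LYP-D3(BJ)/def2-SVP, B3LYP-D3(BJ)/6-31G(d)//B3LYP-D3(BJ)/def2-SVP lowers the barrier, counted from the separated molecules, by 1.1 kcal/mol; both barriers are in electronic energy in the gas phase. In the same comparison, set against B3LYP-D3(BJ)/def2-SVP, PBE0-D3(BJ)/def2-TZVP//B3LYP-D3(BJ)/def2-SVP raises the barrier, counted from the separated molecules, by 3.7 kcal/mol; both barriers are in electronic energy in the gas phase. Likewise, set against B3LYP-D3(BJ)/def2-SVP, ωB97X-D/def2-TZVP//B3LYP-D3(BJ)/def2-SVP raises the barrier, counted from the separated molecules, by 7.9 kcal/mol; both barriers are in electronic energy in the gas phase.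

Continuum treatments of the surroundings are the final variation. At B3LYP-D3(BJ)/def2-SVP, in electronic energy, a conductor-like polarizable continuum model of acetonitrile in place of the gas phase raises the barrier, counted from the separated molecules, by 3.4 kcal/mol. Alongside this, at B3LYP-D3(BJ)/def2-SVP, in electronic energy, the SMD (solvation model based on density) continuum model of acetonitrile in place of the gas phase raises the barrier, counted from the separated molecules, by 3.0 kcal/mol. Further, at B3LYP-D3(BJ)/def2-SVP, in electronic energy, a conductor-like polarizable continuum model of toluene in place of the gas phase raises the barrier, counted from the separated molecules, by 1.8 kcal/mol. Also, at B3LYP-D3(BJ)/def2-SVP, in electronic energy, the SMD (solvation model based on density) continuum model of toluene in place of the gas phase raises the barrier, counted from the separated molecules, by 2.1 kcal/mol.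

The path leads on to the ring. The step ends with a reaction energy of -45.8 kcal/mol at ωB97M-V/def2-TZVP//B3LYP-D3(BJ)/def2-SVP in the gas phase, in electronic energy, between the minima at the two ends of the path. The same path shows a reaction energy of -39.8 kcal/mol at B3LYP-D3(BJ)/def2-SVP in the gas phase, in electronic energy, between the minima at the two ends of the path. Its two sides have a reaction energy of -52.5 kcal/mol at ωB97M-V/def2-TZVP//B3LYP-D3(BJ)/def2-SVP in the gas phase, in electronic energy, between the separate, relaxed molecules of the two sides. The blind forecast of -40.0 kcal/mol for the reaction energy in electronic energy between the separate, relaxed molecules of the two sides at ωB97M-V/def2-TZVP//B3LYP-D3(BJ)/def2-SVP in the gas phase lies 12.5 kcal/mol over the calculated value.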